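Which bonds does the step `C[CH:3]=[N+:8]=[N-:5].FC(F)(F)[C:1]#[N:6]>>C[C@H:3]1[N:8]=[N:5][N:6]=[C:1]1C(F)(F)F` make and unmake, and between which atoms? On the left, C3 of the first molecule carries a methyl group and one hydrogen and is doubly bonded to N8, while C1 of the second molecule carries a trifluoromethyl group and is triply bonded to N6. As drawn, from left to right, this step is a 1,3-dipolar cycloaddition of a diazo compound to a nitrile. The diazo compound contributes the chain C3, N8, N5, with a formal positive charge on N8 and a formal negative charge on the terminal N5. The nitrile contributes the two atoms C1 and N6. The product, `C[C@H:3]1[N:8]=[N:5][N:6]=[C:1]1C(F)(F)F`, is one neutral molecule with a five-membered ring of two carbons and three nitrogens. Two new bonds close that ring: C3-C1 forms between the two carbon ends, and N5-N6 forms between the two nitrogen ends. C3-N8 drops to a single bond, and C1-N6 drops to a double bond. No bond of either molecule is lost outright. The formal charges on N8 and N5 are gone in the product. C3 now holds four different neighbours, namely the methyl group, hydrogen, N8 and C1, and is drawn with one defined configuration. By reaction energy is meant the difference between the separate, relaxed molecules of the two sides; both levels are run on one set of geometries, from B3LYP-D3(BJ)/def2-SVP; the energies are electronic, in the gas phase. The reaction energy of this step is -21.6 kcal/mol at M06-2X/def2-TZVP, -25.6 kcal/mol at ωB97M-V/def2-TZVP, a shift of -4.0 kcal/mol. Among the 63 steps counted for this class, the shift has its median at -4.5 kcal/mol; -5.3 kcal/mol to -3.9 kcal/mol holds eight of ten; this step, one of those counted, lies inside that span. As to a further step of the class, the class's rule gives that step's reaction energy at ωB97M-V/def2-TZVP as the one at M06-2X/def2-TZVP less 4.5 kcal/mol, give or take 0.8 kcal/mol, that span's farthest reach from its median; the margin is on the shift between the two levels alone, not on how accurate either level is. Worked on this step, -21.6 kcal/mol less 4.5 kcal/mol makes -26.1 kcal/mol; the value computed at ωB97M-V/def2-TZVP is -25.6 kcal/mol, a gap of 0.5 kcal/mol, inside the margin.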